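The bonds to make and break in `COC(=O)Oc1ccc[c:1]([O:6][C:2](SC)=[S:4])c1>>COC(=O)Oc1ccc[c:1]([S:4][C:2](SC)=[O:6])c1` are C1-S4, which forms, and C1-O6, which breaks. As drawn, from left to right, this step is a 1,3 shift of an aryl group from oxygen to sulfur in O-aryl thiono compounds.

What is the starting molecule `COC(=O)Oc1ccc[c:1]([O:6][C:2](=[S:4])SC)c1`? Its core is a benzene ring with two oxygen substituents in a meta relation. One of them is O6 on C1, the ring carbon that reacts. The other belongs to a methyl carbonate group, attached to the ring through one of its oxygen atoms. Each of the two ring carbons next to C1 bears a hydrogen.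

What does O6 connect C1 to? O6 is the bridge from C1 to C2. C2 has three neighbours: O6 by a single bond, S4 by a double bond, and the sulfur of a methylsulfanyl group by a single bond. C1 and S4 have no bond between them in the reactant, and the path from one to the other runs over two atoms, O6 and C2.

Which further bonds change around C2? O6-C2 rises to a double bond. C2-S4 drops to a single bond.

What is new in the product `COC(=O)Oc1ccc[c:1]([S:4][C:2](=[O:6])SC)c1`? The ring carbon C1 bears S4, and S4 links the ring to C2. C2 is a carbonyl carbon, with O6 as its carbonyl oxygen and two sulfur atoms as its singly bonded neighbours, S4 and the methylsulfanyl sulfur.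

Barriers from the reactant at its lowest located minimum, in electronic energy, in the gas phase, on geometries optimised at B3LYP-D3(BJ)/def2-SVP. 40.5 kcal/mol at B3LYP/def2-SVP, 40.3 kcal/mol at B3LYP-D3(BJ)/def2-SVP: this step's barrier moves by -0.2 kcal/mol between the two. Computed alike, 253 steps of its class show a median move of -0.2 kcal/mol; between -0.5 kcal/mol and +0.3 kcal/mol fall eight of ten moves: this step lies inside that span. In the median the class hardly moves, by -0.2 kcal/mol: what matters is the allowance; take the barrier at B3LYP/def2-SVP of a next step computed alike and add the median of its class; the barrier at B3LYP-D3(BJ)/def2-SVP should lie within 0.5 kcal/mol of that: among the steps counted the allowance covered eight of ten or more. Taken as it is, this step's barrier at B3LYP/def2-SVP misses the one at B3LYP-D3(BJ)/def2-SVP by 0.2 kcal/mol; adding the median gives 40.3 kcal/mol and leaves 0.0 kcal/mol: within the allowance. This step belongs to the 253 steps counted.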